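Begin at the reactant end of the path, before any bond has started to change. The whole step, with its labelled atoms, is `Clc1cccc([C:8](=[CH2:7])[N-:5][N+:2]#[C:6]c2ccccc2)c1>>Clc1cccc([C:8]2=[N:5][N:2]=[C:6](c3ccccc3)[CH2:7]2)c1`. As drawn, from left to right, this step is a 1,5-electrocyclisation of an N-vinyl nitrile imine.

What is the reactant? It is an open chain of five atoms, C7, C8, N5, N2 and C6, with a pair of opposite formal charges in its middle. The methylene carbon C7 is doubly bonded to C8. C8 is singly bonded to N5, which carries the formal negative charge. N5 is singly bonded to N2, which carries the formal positive charge. N2 is triply bonded to C6. The molecule as a whole is neutral.

What sits on these five atoms? C7 bears two hydrogens and nothing else. C8 bears a phenyl ring with a chlorine atom in its meta position. C6 bears a phenyl ring with no substituent. N5 and N2 bear no group at all. One end of the chain is therefore a bare methylene, and the other end is a carbon that carries an aromatic ring.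

Which bond forms? There is one, C6-C7, and it joins the two ends of the chain. C7 is attached to C8 and C6 is attached to N2, so a ring closes through C6, C7, C8, N5 and N2. The product holds a five-membered ring of three carbons and two nitrogens, and no atom in it carries a formal charge.

What becomes of the other bonds? None breaks; three change their order. C8-C7 drops to a single bond. N5-C8 rises to a double bond. C6-N2 is drawn triple in the reactant and double in the product. The nitrogen-nitrogen link is drawn single on both sides, and no hydrogen moves.

Where do the groups stand in the product? The chlorophenyl ring stays on C8 and the phenyl ring stays on C6. Each of these two carbons is now doubly bonded to a ring nitrogen, and the methylene C7 lies between them.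

Energies are electronic, at B3LYP-D3(BJ)/def2-SVP in the gas phase, counted from the minimum at the reactant end of the path; how far a bond has come means the share made of its change in Wiberg bond order between the path's two ends. 16.2 kcal/mol up to the saddle point, -42.0 kcal/mol from end to end of the path. At the saddle point C6-C7 measures 2.42 Å (bond order 0.31). There the forming bond has come 26% of its way; in its class, 104 steps computed alike, the median is 26% and eight of ten lie between 25% and 28%: this step lies at that median. Cut in two at their median reaction energy, -39.9 kcal/mol, these steps stand so: the more downhill half has its saddle points at a median of 26%, the other half at 27%: within a point of each other: in this class the two halves do not part; this step is of the more downhill half. Three classes, computed alike and ordered by their median reaction energies, each with that median and, behind it, the median of how far the bonds have come at its saddle points: this step's own class, 104 steps: -39.9 kcal/mol, 26%; 151 steps of the kind a transfer of two hydrogens from an amine borane to a carbonyl group: -16.4 kcal/mol, 38%; 509 steps of the kind a Cope rearrangement: -2.0 kcal/mol, 49%. On a next step of this step's class allow for 2 points to either side of the class's median: eight of ten or more of its steps lie within that. B3LYP-D3(BJ)/def2-SVP puts this step's reaction energy too high: on the same geometries ωB97M-V/def2-TZVP gives -52.4 kcal/mol. At ωB97M-V/def2-TZVP the median reaction energy for this step's class would be about -51 kcal/mol in place of -39.9 kcal/mol.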